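`O=[N+]([O-])c1cccc(/[CH:5]=[S+:1]/[O-:3])c1.FC(F)(F)[C:2]#[CH:7]`

The ring of atoms in which the bonds change has five members, C5, S1, O3, C7 and C2, and the reaction as drawn shows how they come to be joined: `O=[N+]([O-])c1cccc(/[CH:5]=[S+:1]/[O-:3])c1.FC(F)(F)[C:2]#[CH:7]>>O=[N+]([O-])c1cccc([C@@H:5]2[S:1][O:3][CH:7]=[C:2]2C(F)(F)F)c1`. As drawn, from left to right, this step is a 1,3-dipolar cycloaddition of a sulfine (a thiocarbonyl oxide) to an alkyne.

Consider the two structures in turn. In the sulfine `O=[N+]([O-])c1cccc(/[CH:5]=[S+:1]/[O-:3])c1`, C5 carries one hydrogen and the nitro-substituted benzene ring, and it is double-bonded to S1. S1 bears a formal positive charge and holds O3, which bears a formal negative charge. In the alkyne `[CH:7]#[C:2]C(F)(F)F`, C2 carries the trifluoromethyl group, C7 carries the hydrogen, and a triple bond joins the two. The product `O=[N+]([O-])c1cccc([C@@H:5]2[S:1][O:3][CH:7]=[C:2]2C(F)(F)F)c1` contains a five-membered ring, in which the atoms run C5, S1, O3, C7, C2 and back to C5. Neither S1 nor O3 carries a formal charge there, and C5 is drawn with a defined configuration.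

Two bonds form, C5-C2 and O3-C7, and these close the new ring. C5-S1 drops to a single bond. C2-C7 is drawn as a double bond in the product, and it keeps the trifluoromethyl group on C2.

The discussion now needs two conventions. Unless something else is named, an energy here is an electronic energy at B3LYP-D3(BJ)/def2-SVP in the gas phase, and a barrier is counted from the complex of the two partners. Bond orders are Wiberg bond orders in the IAO basis and charges are IAO charges. The path runs in one stage.

How far apart do C5 and C2 stand, and O3 and C7, on the way to the transition state? 26% into the stretch of the path in which the bonds change, the electronic energy at B3LYP-D3(BJ)/def2-SVP in the gas phase stands at 12.3 kcal/mol above the complex of the two partners; C5-C2 is 2.46 Å long (bond order 0.16), O3-C7 is 2.18 Å long (0.21).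

Where does the transition state lie? The transition state comes at 38% of the stretch of the path in which the bonds change.

How far have the bond changes come at that saddle point? Judged by how far the bond changes have come at the transition state, 28% on average (under 40% early, over 60% late), the transition state is early; the per cent of the stretch says where it lies on the way, which is another measure.

And how high does the saddle point stand? For this path the calculation gives a 13.7 kcal/mol barrier in electronic energy above the complex of the two partners at B3LYP-D3(BJ)/def2-SVP in the gas phase. Beside it stands a 20.4 kcal/mol barrier in electronic energy above the complex of the two partners at ωB97M-V/def2-TZVP//B3LYP-D3(BJ)/def2-SVP in the gas phase.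

The bonds to look at here are C5-C2 and O3-C7. 98% into the stretch of the path in which the bonds change, the electronic energy at B3LYP-D3(BJ)/def2-SVP in the gas phase stands at 42.5 kcal/mol below the complex of the two partners; C5-C2 is 1.64 Å long (bond order 0.93), O3-C7 is 1.38 Å long (1.08). The point at 98% of that stretch is not the path's end: its energy stands 19.3 kcal/mol above the minimum at the product end of the path. The step has a reaction energy in electronic energy between the minima at the two ends of the path at B3LYP-D3(BJ)/def2-SVP in the gas phase that comes to -61.8 kcal/mol. A basis as small as def2-SVP describes oxidised sulfur poorly. On the same geometries the more reliable ωB97M-V/def2-TZVP gives this step a reaction energy of -54.4 kcal/mol.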